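The groups around the reacting atoms can be read off the drawing: `c1c(ccc(c1)F)CN(c1c[c:7]c(N(C(OC)=O)C[CH:2]=[CH2:3])c(C(F)(F)F)c1)CC#C>>COC(N1c2c(C(F)(F)F)cc(N(CC#C)Cc3ccc(F)cc3)c[c:7]2[CH2:3][CH:2]C1)=O`. C7 is the ring carbon that carries the radical, and it sits next to the ring carbon bearing the carbamate nitrogen. That nitrogen also holds the allyl group, with C2 as the inner alkene carbon and C3 as the terminal methylene end. The trifluoromethyl group stands on the ring carbon at the other side of the nitrogen-bearing carbon. One bond forms, C7-C3, and C2-C3 falls to a single bond, which leaves the radical on C2.

What happens here is a closure of a six-membered ring by an aryl radical onto an allyl group.

The forecaster reasoned that consuming so reactive an aryl radical should be strongly exothermic, so the transition state should be early with a long forming bond. It reasoned that attack at the unsubstituted alkene end should be easy. The forecaster argued that the short tether would add the main cost because C3 would have to be brought toward the radical orbital at C7. The forecaster thought the trifluoromethyl group should help by keeping the allyl arm to one side of the ring.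

For the bond being made, the calculation returns C7-C3 at 2.31 Å at the saddle point. The forecast of 2.30 Å for C7-C3 came out 0.01 Å too short. The ring bond comes out as C7-C3 at 1.51 Å at the product end of the path. The two alkene carbons show C2-C3 at 1.32 Å at the path's reactant end, C2-C3 at 1.35 Å at the saddle point and C2-C3 at 1.49 Å at the product end of the path.

How high is the climb? Barriers start from the path's first minimum, as gas-phase electronic energy. Both geometries and energies were taken from the neural network potential OrbMol v2. The calculation puts the step at a 7.2 kcal/mol barrier. The blind guess of 8.0 kcal/mol for the barrier was 0.8 kcal/mol too high. Where does the step finish? The balance of the ring closure is a -38.0 kcal/mol reaction energy, between the minima at either end. The path was followed from a single starting conformer. The potential stands in for ωB97M-V with def2-TZVPD.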